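The forecaster had the drawn structures, the list of bonds that change, and the method to be used. It had no energy, no geometry and no orbital from the calculation. That is roughly where a synthetic chemist stands when sketching a cycloaddition on the back of an envelope.

The drawing is quickly read: partner A is `[O-:3][N+:5]#[C:7]Cl`, which bears O3, N5 and C7, and partner B is `[CH2:9]=[C:4](CC)C(=O)OC`, which bears C4 and C9. Partner A is a linear three-atom unit with a chlorine on C7 and a formally negative O3 next to a formally positive N5. Partner B is an alkene whose C4 bears both an ethyl group and a methyl ester, while C9 is a plain methylene end. In the product `CC[C@:4]1(C(=O)OC)[CH2:9][C:7](Cl)=[N:5][O:3]1` these atoms sit in a five-membered ring. C7-C9 forms and O3-C4 forms, and C4 ends up as a carbon with four different neighbours other than hydrogen.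

The forecaster reasoned that the ester group should make the alkene poor in electrons. It thought the chlorine-bearing unit was itself rather hungry for electrons, so the orbital match was expected to be only moderate. The forecaster concluded that the barrier should lie in the ordinary range for additions of this type. For the geometry, the forecaster argued that C9 is open and should carry the bigger orbital coefficient, while C4 was thought to be harder to reach. It therefore expected the carbon-carbon contact to be the tighter of the two at the saddle point, and the oxygen-carbon contact was expected to be noticeably longer. The forecaster judged that both contacts would still be stretched and that the reaction should release energy, so it expected a transition state that comes early.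

Now to the optimised saddle point, where the reacting atoms form a ring of five atoms, with the ester carbonyl group s-cis to the reacting double bond of the alkene. It is a proper saddle point with a single imaginary frequency of 337i cm-1. The carbon-carbon contact comes out with C7-C9 measuring 2.26 Å at the transition state. On that distance, the forecast of 2.20 Å for C7-C9 came out 0.06 Å too short, which counts as a hit. For scale, the finished ring has C7-C9 measuring 1.50 Å at the product end of the path.

The oxygen-carbon contact is the next thing to look at. The optimised structure has O3-C4 measuring 2.53 Å at the transition state. The forecast of 2.50 Å for O3-C4 came out 0.03 Å too short, which counts as a hit. In the ring this contact ends as O3-C4 measuring 1.47 Å at the product end of the path.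

Distances tell only part of how much bonding is in place, and bond orders tell the rest. A word on definitions: charges are IAO charges and bond orders are Wiberg bond orders in the IAO basis, at B3LYP-D3(BJ)/def2-SVP. By that count, C7-C9 stands at 24% of its change in bond order at the transition state, and O3-C4 stands at 15% of its change in bond order. Averaged, the two forming bonds have made 19% of their change in bond order on average. The old multiple bonds are still largely there, with a bond order of 2.08 for C7-N5 and a bond order of 1.65 for C9-C4. As to where the saddle point lies on the way from reactants to ring, the blind forecast that the transition state would be early holds: the transition state is early.

That leaves the energies, and these need their convention: the level is B3LYP-D3(BJ)/def2-TZVP//B3LYP-D3(BJ)/def2-SVP in the gas phase and the energies are given in electronic energy, unless something else is named; a barrier is counted from the separated molecules. The ring closure comes with a -48.7 kcal/mol reaction energy in electronic energy between the separate, relaxed molecules of the two sides at B3LYP-D3(BJ)/def2-TZVP//B3LYP-D3(BJ)/def2-SVP in the gas phase. The cost of reaching the saddle point can be split between the two partners. Bending the linear unit takes 10.7 kcal/mol of electronic energy to distort partner A into its transition-state shape at B3LYP-D3(BJ)/def2-SVP in the gas phase. The alkene needs 2.4 kcal/mol of electronic energy to distort partner B into its transition-state shape at B3LYP-D3(BJ)/def2-SVP in the gas phase. Against these stands an electronic interaction energy of -12.2 kcal/mol between the two distorted partners at the transition state at B3LYP-D3(BJ)/def2-SVP in the gas phase. On the geometry's own basis set the climb comes out as a barrier of 1.0 kcal/mol in electronic energy above the separated molecules at B3LYP-D3(BJ)/def2-SVP in the gas phase. With the refined energies the computed result is a barrier of 3.7 kcal/mol in electronic energy above the separated molecules at B3LYP-D3(BJ)/def2-TZVP//B3LYP-D3(BJ)/def2-SVP in the gas phase. For the height of the climb, the blind forecast of 13.0 kcal/mol for the barrier in electronic energy above the separated molecules at B3LYP-D3(BJ)/def2-TZVP//B3LYP-D3(BJ)/def2-SVP in the gas phase came out 9.3 kcal/mol too high. For steps of this kind the more reliable ωB97M-V/def2-TZVP puts the reaction energy about 12 kcal/mol lower than B3LYP-D3(BJ)/def2-TZVP does, which would make it about -61 kcal/mol for this step.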